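Notes to self on the silyl hexadiene rearrangement, boat path. The forecaster could see the two drawn structures, the bonds that change, the boat shape of the six-atom ring and what was being asked. It could see no number from the calculation: no energy, no length, no bond order.

What the drawing says. The reactant is `C[Si](C)(C)[C:5]([CH2:2][CH2:8][CH:6]=[CH2:1])=[CH2:3]` and the product is `C[Si](C)(C)[C:5](=[CH2:2])[CH2:3][CH2:1][CH:6]=[CH2:8]`. Without labels both are `C=CCCC(=C)[Si](C)(C)C`, so the same compound stands on the two sides with its atoms permuted. C1-C3 forms and C8-C2 breaks. C6-C8 rises to a double bond and C2-C5 rises to a double bond. C1-C6 drops to a single bond and C5-C3 drops to a single bond. The reacting atoms C3, C5, C2, C8, C6 and C1 make the ring, and the trimethylsilyl group stays on C5 throughout.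

The forecast next. The forecaster reasoned that identical compounds on both sides should leave no energy difference between them. It reasoned that the transition state should therefore lie midway along the path and be symmetric. The forming and the breaking bond were expected to have equal lengths there. The forecaster thought that the boat would have eclipsed allyl parts, and it expected longer partial bonds than a chair would have. For the barrier the forecaster assumed a boat value for the plain diene as its starting point. It reasoned that the silyl group on C5 should stabilise radical-like character at that carbon, so the barrier was expected to come out somewhat under the plain diene's.

Now the calculation, geometry first. On the course of the path, the path has a single stage. The saddle point shows lengths of 2.22 Å for C1-C3 and 2.22 Å for C8-C2 at the transition state. For reference, the breaking bond starts as C8-C2 at 1.54 Å at the reactant end of the path, and the new one ends as C1-C3 at 1.54 Å at the product end of the path.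

A convention before the bond orders: by bond order is meant the Wiberg bond order in the IAO basis, by charge the IAO charge, at B3LYP-D3(BJ)/def2-SVP. The calculation gives a bond order of 0.40 for C1-C3 at the transition state and a bond order of 0.40 for C8-C2. Around the rest of the ring it gives a bond order of 1.48 for C6-C8, a bond order of 1.48 for C1-C6 and a bond order of 1.46 for C2-C5. The remaining ring bond has a bond order of 1.46 for C5-C3. On overall progress, the two forming and breaking bonds have made 50% of their change in bond order on average.

The charges on the four terminal carbons are worth a line. At C1 the calculation gives a charge of -0.30 e on C1 at the reactant end of the path and a charge of -0.27 e on C1 at the transition state. At C8 it gives a charge of -0.23 e on C8 at the reactant end of the path and a charge of -0.27 e on C8 at the transition state.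

Energies. The convention for what comes next: energies are given in electronic energy at ωB97M-V/def2-TZVP//B3LYP-D3(BJ)/def2-SVP in the gas phase, unless something else is named, and a barrier is counted from the reactant at its lowest located minimum. Between the two sides the calculation gives a reaction energy of 0.0 kcal/mol in electronic energy between the separate, relaxed molecules of the two sides at ωB97M-V/def2-TZVP//B3LYP-D3(BJ)/def2-SVP in the gas phase. How high is the climb, and how does it depend on the functional? By the calculation, the same saddle point gives a barrier in electronic energy above the reactant at its lowest located minimum in the gas phase of 39.4 kcal/mol at B3LYP-D3(BJ)/def2-SVP, 44.7 kcal/mol at M06-2X/6-31G(d), 47.4 kcal/mol at ωB97M-V/def2-SVP, 47.4 kcal/mol at ωB97X-D/def2-SVP and 46.3 kcal/mol at ωB97M-V/def2-TZVP. I also checked a continuum: going from the gas phase to the SMD (solvation model based on density) continuum model of toluene at B3LYP-D3(BJ)/def2-SVP, in electronic energy, moves the barrier by 0.1 kcal/mol, which counts as about the same. For the polar medium, going from the gas phase to the SMD (solvation model based on density) continuum model of acetonitrile at B3LYP-D3(BJ)/def2-SVP, in electronic energy, moves the barrier by 0.1 kcal/mol, which counts as about the same.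

Verdicts, item by item. On where the saddle point sits: the blind forecast that the transition state would be central holds: this is a central transition state. On the forming bond: the blind forecast of 2.25 Å for C1-C3 at the transition state came out 0.03 Å too long, which counts as a hit. On the breaking bond: the forecast of 2.25 Å for C8-C2 came out 0.03 Å too long, which counts as a hit. On the height: the blind forecast of 42.0 kcal/mol for the barrier in electronic energy above the reactant at its lowest located minimum at ωB97M-V/def2-TZVP//B3LYP-D3(BJ)/def2-SVP in the gas phase came out 4.3 kcal/mol too low.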